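Which groups sit on or next to the reacting atoms of the step drawn as `COc1cccc([C@H:9]([CH:5]=[CH2:7])[O:3][C:6](C(Cl)(Cl)Cl)=[NH:2])c1>>COc1cccc(/[CH:9]=[CH:5]/[CH2:7][NH:2][C:6](C(Cl)(Cl)Cl)=[O:3])c1`?

As drawn, from left to right, this step is a [3,3]-sigmatropic rearrangement of an allylic imidate to an amide (the Overman type).

In the reactant, C9 carries one hydrogen, a meta-methoxyphenyl group, O3 and the vinyl group made up of C5 and C7; it is a stereocentre as drawn. C5 bears one hydrogen, and C7, the terminal carbon, bears two. O3 links C9 to C6. C6 bears a trichloromethyl group and a double bond to N2, and N2 carries one hydrogen. N2 and C7 share no bond in this structure: they stand at the two ends of the chain N2, C6, O3, C9, C5, C7.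

Which bonds change between these atoms? N2-C7 forms and O3-C9 breaks. C6-O3 rises to a double bond and N2-C6 drops to a single bond. C9-C5 rises to a double bond and C5-C7 drops to a single bond.

What stands at these atoms in the product? C6 is the carbonyl carbon of an amide whose nitrogen, N2, bears C7 as a methylene group. The double bond between C9 and C5 is drawn trans, with the aryl group on C9 and C7 on C5. C9 is no stereocentre in the product.

How do the reacting atoms lie at the saddle point? They form a ring of six atoms, in the chair form.

Every structure stays as optimised in the gas phase; a solvent model changes the energy alone; barriers are heights above the reactant at its lowest located minimum; barriers are told in electronic energy, at B3LYP-D3(BJ)/def2-SVP.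

This step has a barrier of 27.4 kcal/mol in the gas phase and one of 25.6 kcal/mol in a conductor-like polarizable continuum model of toluene: a change of -1.8 kcal/mol.

With 395 steps of this class counted, the same change of medium shifts the barrier by -1.0 kcal/mol in the median, and by -1.7 kcal/mol to -0.2 kcal/mol in eight of ten; this step is one of the counted; it lies below that span.

For a further step that belongs to this class, take 1.0 kcal/mol off the value in the gas phase, and the result estimates that step's barrier in the conductor-like model of toluene, the margin being 0.8 kcal/mol, the span's greatest distance from the median; what the margin covers is the shift's spread among the counted steps, not a model's error; with 0.8 kcal/mol of margin on 1.0 kcal/mol, eight cases of ten share the sign of the shift, while its size runs from -1.7 kcal/mol to -0.2 kcal/mol.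

For the step at hand, 27.4 kcal/mol less 1.0 kcal/mol gives 26.4 kcal/mol; in the conductor-like model of toluene the calculation finds 25.6 kcal/mol, so that 0.8 kcal/mol lies between the two, inside the margin; with nothing taken off the gap would be 1.8 kcal/mol; the margin goes by the span's longer side, so a step past the end that lies nearer the median may still be inside it.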